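Let us put the whole step on the board: `C(CC[CH2:2][Br:6])[N:9]1C[C@@H]2[C@H](C)[C@@]2(C1)c1ccc(c(Cl)c1)Cl>>Clc1ccc(cc1Cl)[C@]12C[N+:9]3(C[C@@H]2[C@@H]1C)CCC[CH2:2]3.[Br-:6]`. The forecaster thought of N9 as a fairly good nucleophile, a trialkyl amine. It judged that the fused cyclopropane and the distant dichlorophenyl group should only slightly reduce the electron density on that nitrogen. It reasoned that C2 would be a primary carbon open to attack and that bromide would be a good leaving group. Read left to right, the step is a cyclisation in which an amine displaces bromide from its own chain.

We can read the rest off the drawing ourselves. The reactant holds a five-membered ring fused to a three-membered ring that bears a methyl group and a dichlorophenyl group. The ring nitrogen carries a four-carbon chain, with bromine on its terminal carbon. That nitrogen is N9 and that terminal carbon is C2. N9-C2 forms and C2-Br6 breaks. The product is a spiro cation with two five-membered rings beside the three-membered one, and bromide is the anion.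

Now let us return to the forecaster's reasoning. The forecaster reasoned that the main cost would be a neutral molecule separating charge. It thought that only the attraction between the new ammonium ion and the bromide would pay for that separation. It reasoned that the five-membered closure could approach backside attack reasonably well. It expected a barrier below that of small amines with methyl halides because of the better nucleophile, the better leaving group and the preorganised chain. The forecaster argued that the developing ion pair should need a late transition state. It expected the carbon-bromine bond to be stretched there and the N9-C2 bond to be longer than in the product.

OrbMol v2 (a neural network potential) produced both geometries and energies. Gas-phase electronic energy is meant, counted from the minimum at the start of the path, except where stated.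

How high is the climb? The computation returns a barrier of 22.8 kcal/mol. The blind forecast of 23.0 kcal/mol for the barrier ended up 0.2 kcal/mol too high. The balance of the step comes to a reaction energy of -1.8 kcal/mol from the first minimum to the last, with the products still together as an ion pair. The barrier rests on a single initial conformer.

Now the bonds. The Wiberg bond orders were taken from GFN2-xTB. We write up a bond order of 0.34 for N9-C2 at the saddle point next to a bond order of 0.55 for C2-Br6. By these bond orders, the transition state lies earlier than the late one that the forecaster expected.

Let us turn to the lengths, and we begin with C2-Br6 measuring 1.95 Å at the path's start, and next to it we write C2-Br6 measuring 2.48 Å at the transition state. The forecast of 2.62 Å for C2-Br6 came out 0.14 Å too long. The forming bond comes next, with N9-C2 at 1.51 Å at the path's product end set beside N9-C2 of length 2.01 Å at the saddle point. The guess of 2.05 Å for N9-C2 came out 0.04 Å too long. The potential mimics ωB97M-V with def2-TZVPD.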